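Let us start with what is drawn. In `C[CH:6]([C:9]#[C:3]O)[OH:2]`, C6 is a carbon that carries a methyl group, one hydrogen and the hydroxyl oxygen O2, and it is bonded to C9. C9 is joined by a triple bond to C3, and C3 bears a hydroxyl group of its own. In `C[CH:6]=[C:9]=[C:3](O)[OH:2]`, O2 sits on C3 beside that other hydroxyl group, and C6, C9 and C3 make up a chain of two cumulated double bonds.

We read the bookkeeping straight off the two drawings. C6-O2 breaks. O2-C3 forms. C3-C9 drops to a double bond, and C6-C9 rises to a double bond. The hydroxyl group keeps its hydrogen and moves as a whole from one end of the three-carbon unit to the other. At the saddle point the reacting atoms O2, C6, C9 and C3 form a ring of four atoms.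

The saddle point and the minima on both sides of it are optimised at B3LYP-D3(BJ)/def2-SVP in the gas phase; every other level is a single point on those geometries. Now the questions we want on the board. How high is the barrier for carrying O2 across this ring? What does each of the other levels make of the same saddle point? How far does each stand from the geometry's own level?

Before any energy, our convention: unless something else is named, an energy here is an electronic energy at B3LYP-D3(BJ)/def2-SVP in the gas phase, and a barrier is counted from the minimum at the reactant end of the path.

For the climb itself, on the geometries optimised at B3LYP-D3(BJ)/def2-SVP, the saddle point's and those of the minima on both sides, the barrier in electronic energy above the minimum at the reactant end of the path in the gas phase comes to 55.3 kcal/mol at B3LYP-D3(BJ)/def2-SVP, 56.0 kcal/mol at B3LYP/def2-SVP, 60.3 kcal/mol at M06-2X/def2-TZVP and 54.6 kcal/mol at ωB97M-V/def2-TZVP.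

The reaction energies get a line each, in the same order of levels. At the geometry's own level the calculation finds a reaction energy in electronic energy between the minima at the two ends of the path at B3LYP-D3(BJ)/def2-SVP in the gas phase that comes to -13.0 kcal/mol. With the dispersion term left out we have a reaction energy in electronic energy between the minima at the two ends of the path at B3LYP/def2-SVP//B3LYP-D3(BJ)/def2-SVP in the gas phase that comes to -13.1 kcal/mol. Next on the board goes a reaction energy in electronic energy between the minima at the two ends of the path at M06-2X/def2-TZVP//B3LYP-D3(BJ)/def2-SVP in the gas phase that comes to -9.3 kcal/mol. The fourth entry is a reaction energy in electronic energy between the minima at the two ends of the path at ωB97M-V/def2-TZVP//B3LYP-D3(BJ)/def2-SVP in the gas phase that comes to -10.8 kcal/mol.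

Then the shifts of the barrier against the geometry's own level. As for the dispersion term, at B3LYP-D3(BJ)/def2-SVP, in electronic energy, the D3(BJ) dispersion term moves the barrier, counted from the minimum at the reactant end of the path, by 0.7 kcal/mol, which counts as about the same. For the next level, in electronic energy in the gas phase, the change from B3LYP-D3(BJ)/def2-SVP to M06-2X/def2-TZVP//B3LYP-D3(BJ)/def2-SVP raises the barrier, counted from the minimum at the reactant end of the path, by 5.0 kcal/mol. And for the remaining one, in electronic energy in the gas phase, the change from B3LYP-D3(BJ)/def2-SVP to ωB97M-V/def2-TZVP//B3LYP-D3(BJ)/def2-SVP moves the barrier, counted from the minimum at the reactant end of the path, by 0.7 kcal/mol, which counts as about the same.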